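Here is the problem as it is set. Take the rearrangement `C/[C:3]([C@@H:8](N)[CH:7]=O)=[CH:5]/O>>C/[C:3](=[CH:8]\N)[C@@H:5](O)[CH:7]=O`. How high is the barrier, and where does the transition state stand between the two sides? On the convention of the answer: barriers are counted from the reactant as the data set optimised it on its own; unless something else is named they are given in electronic energy, in the gas phase, at B3LYP-D3/TZVP. The saddle point and the energies, at B3LYP-D3/TZVP, come from the RGD1 data set, which assigned the saddle point to this reaction with a trained classifier and reports no path followed from it at a DFT level; ours, on the data set's geometries, are the bond orders and charges, at B3LYP-D3(BJ)/def2-SVP. The data set lists this step in the opposite direction: the side told here as the reactant is the one that it lists as the product, and the barrier told here is counted from the data set's own energies of the saddle point and of that side.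

Now the solution, and you begin with the drawings. What do you see in the reactant? A chain of three carbons, C8, C3 and C5. C8 carries the amino group and the formyl carbon C7. C3 carries a methyl group and is drawn with a double bond to C5, which bears the hydroxyl group. What do you see in the product? The formyl carbon C7 sits on C5, and the double bond is drawn between C3 and C8.

Which bonds change, then? C7-C8 breaks. C5-C7 forms. C5-C3 drops to a single bond. C3-C8 rises to a double bond. Count the reacting atoms, C7, C8, C3 and C5, and you have a ring of four atoms at the saddle point.

What would you say about this with no computer at hand? The forecaster reasoned that the hydroxyl group makes C5 nucleophilic (a mistake, since in an enol the nucleophilic carbon is the far one, here C3) and that the formyl carbon is electrophilic. It reasoned that the amino lone pair should help the cleavage at C8 by pushing into the developing double bond. The forecaster thought that both donors should reduce the cost of a bridged arrangement. It also expected a price for moving a carbon from one terminus to the other through a four-membered ring with two weakened partial bonds. The forecaster judged that the two sides should lie close in energy, so the saddle point should be nearly symmetric. It expected the forming bond to be slightly longer than the breaking one.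

How long are the two partial bonds? The calculation gives C7-C8 at 1.99 Å and C5-C7 at 1.99 Å at the transition state. On the breaking bond: the forecast of 2.12 Å for C7-C8 came out 0.13 Å too long, which counts as a hit. On the forming bond: the forecast of 2.20 Å for C5-C7 came out 0.21 Å too long.

How far has each bond changed? You need a convention for that: charges are IAO charges and bond orders are Wiberg bond orders in the IAO basis, at B3LYP-D3(BJ)/def2-SVP on the data set's geometries. At the saddle point the calculation gives C7-C8 with a bond order of 0.45 at the transition state and C5-C7 with a bond order of 0.46. The two bonds of the three-carbon chain appear as C5-C3 with a bond order of 1.17 and C3-C8 with a bond order of 1.22. On the shares of change: C7-C8 has made 55% of its change in bond order, and C5-C7 has made 47% of its change in bond order. For the pair, on average the two forming and breaking bonds stand at 51% of their change in bond order. On its position between the two sides: this is a central transition state.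

What about the charge on the migrating carbon and its two partners? The calculation gives C7 with a charge of 0.19 e at the transition state, C5 with a charge of 0.02 e and C8 with a charge of -0.07 e.

How high is the climb? The calculation gives a 54.9 kcal/mol barrier in electronic energy at B3LYP-D3/TZVP in the gas phase (above the reactant as the data set optimised it on its own). On the height: the blind forecast of 36.0 kcal/mol for the barrier in electronic energy at B3LYP-D3/TZVP in the gas phase (above the reactant as the data set optimised it on its own) came out 18.9 kcal/mol too low.

And how do the two sides compare? The calculation gives a reaction energy in electronic energy at B3LYP-D3/TZVP in the gas phase (between the molecules of the two sides, each as the data set optimised it on its own) that comes to -5.1 kcal/mol. At this level it puts the two sides further apart in energy than forecast, with the product lower. For the way back it gives a reverse barrier in electronic energy at B3LYP-D3/TZVP in the gas phase (above the product as the data set optimised it on its own) that comes to 60.1 kcal/mol.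

In short: a barrier of 54.9 kcal/mol in electronic energy at B3LYP-D3/TZVP in the gas phase (above the reactant as the data set optimised it on its own); a central transition state.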